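The question: for the step `C/[C:4](O)=[N:8]\[C:5](O)=[N:6]\N>>C[C:4]1(O)[N:6](N)[C:5](O)=[N:8]1`, which bonds change between the labelled atoms, what barrier does it have, where does that barrier stand among the steps of its class, and what is to be allowed for on a next step of the class?

The reacting atoms lie in one open chain, in the order C4, N8, C5, N6. C4 carries a methyl group and a hydroxyl group and is doubly bonded to N8. N8 carries no group and no hydrogen as drawn; its only neighbours are C4 and C5. C5 carries a hydroxyl group, is singly bonded to N8 and is doubly bonded to N6. N6 carries an amino group through a nitrogen-nitrogen single bond. Both hydroxyl oxygens and the methyl carbon are attached directly to reacting carbons, and the amino nitrogen is attached directly to a reacting nitrogen. C4 and N6, the two ends of the chain, have no bond between them in the reactant.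

Steps of two public data sets, computed anew, with the same pattern of forming, breaking and order-changing bonds between the same elements make up its class.

One molecule gives one molecule, and the two are isomers. The two ends of the chain are joined: C4-N6 forms. C4-N8 drops to a single bond. C5-N8 rises to a double bond. C5-N6 drops to a single bond. No bond breaks, and no hydrogen passes from one atom to another.

The product is a four-membered ring of C4, N6, C5 and N8, with C5-N8 as its one double bond. C4 now bears the methyl group, the hydroxyl group and two ring nitrogens, and N6 bears the amino group and two ring carbons.

Geometries from B3LYP-D3(BJ)/def2-SVP; on them electronic energies in the gas phase, barriers from the minimum at the reactant end of the path.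

This step's barrier reads 32.4 kcal/mol at B3LYP/def2-SVP and 32.2 kcal/mol at B3LYP-D3(BJ)/def2-SVP, a move by -0.2 kcal/mol.

Eight of ten of the 33 steps of its class computed alike show a move between -0.5 kcal/mol and +0.1 kcal/mol, with a median of -0.2 kcal/mol: this step lies inside that span.

The class's median move, -0.2 kcal/mol, is small: what counts on a next step of this class computed alike is the allowance: the barrier at B3LYP/def2-SVP with the median added came within 0.3 kcal/mol of the barrier at B3LYP-D3(BJ)/def2-SVP in eight of ten or more of these steps.

For this step too the sum came within the allowance: 32.2 kcal/mol, 0.0 kcal/mol from its barrier at B3LYP-D3(BJ)/def2-SVP; taken as it is, the barrier at B3LYP/def2-SVP misses that at B3LYP-D3(BJ)/def2-SVP by 0.2 kcal/mol; this step is itself among the 33 steps counted.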